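Let me read the structures. The step as drawn is `C[N+:9](=[CH2:6])[N-:8]C(=O)C(F)(F)F.C/[CH:4]=[CH:2]/CO>>C[N:9]1[CH2:6][C@H:2](CO)[C@@H:4](C)[N:8]1C(=O)C(F)(F)F`. A trifluoroacetyl group sits on N8, which carries the formal negative charge. N9 carries a methyl group and the formal positive charge, and it is double-bonded to the methylene end C6. On the alkene, C4 bears a methyl group and C2 bears a hydroxymethyl group.

As drawn, from left to right, this step is a 1,3-dipolar cycloaddition of an azomethine imine to an alkene.

Now the bonds. C6-C2 forms. N8-C4 forms. C6-N9 drops to a single bond. C2-C4 drops to a single bond. The drawn product has a five-membered ring of N9, C6, C2, C4 and N8. That is my map of the step, and I commit to it.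

The transition state has the endo shape. It and the minima on both sides were optimised at B3LYP-D3(BJ)/def2-SVP in gas phase. Every other level here is a single point on those geometries. I have three open questions. How high is the barrier at the geometry's own level? What does each other level give? How far is each one from the geometry's own number?

Unless the sentence names something else, read every energy as electronic energy at B3LYP-D3(BJ)/def2-SVP in the gas phase and every barrier as measured from the separated molecules.

I start at home: the geometry's own level has a barrier of 5.7 kcal/mol above the separated molecules, in electronic energy at B3LYP-D3(BJ)/def2-SVP in the gas phase. The first single point brings a barrier of 14.8 kcal/mol above the separated molecules, in electronic energy at B3LYP/6-31G(d)//B3LYP-D3(BJ)/def2-SVP in the gas phase. Changing the basis set of the home level brings a barrier of 10.8 kcal/mol above the separated molecules, in electronic energy at B3LYP-D3(BJ)/def2-TZVP//B3LYP-D3(BJ)/def2-SVP in the gas phase. Now I change functional and keep the home basis set, which brings a barrier of 8.6 kcal/mol above the separated molecules, in electronic energy at ωB97X-D/def2-SVP//B3LYP-D3(BJ)/def2-SVP in the gas phase. The final single point brings a barrier of 10.6 kcal/mol above the separated molecules, in electronic energy at ωB97X-D/6-311+G(d,p)//B3LYP-D3(BJ)/def2-SVP in the gas phase.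

Now the other end of the path. What reaction energy does each level give? I keep the same order. The home level has a -46.8 kcal/mol reaction energy between the separate, relaxed molecules of the two sides, in electronic energy at B3LYP-D3(BJ)/def2-SVP in the gas phase. Next comes a -36.8 kcal/mol reaction energy between the separate, relaxed molecules of the two sides, in electronic energy at B3LYP/6-31G(d)//B3LYP-D3(BJ)/def2-SVP in the gas phase. Then I have a -37.8 kcal/mol reaction energy between the separate, relaxed molecules of the two sides, in electronic energy at B3LYP-D3(BJ)/def2-TZVP//B3LYP-D3(BJ)/def2-SVP in the gas phase. The change of functional brings a -55.3 kcal/mol reaction energy between the separate, relaxed molecules of the two sides, in electronic energy at ωB97X-D/def2-SVP//B3LYP-D3(BJ)/def2-SVP in the gas phase. The final single point brings a -49.6 kcal/mol reaction energy between the separate, relaxed molecules of the two sides, in electronic energy at ωB97X-D/6-311+G(d,p)//B3LYP-D3(BJ)/def2-SVP in the gas phase.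

Back to the barrier, one level at a time. To begin, set against B3LYP-D3(BJ)/def2-SVP, B3LYP/6-31G(d)//B3LYP-D3(BJ)/def2-SVP raises the barrier, counted from the separated molecules, by 9.1 kcal/mol; both barriers are in electronic energy in the gas phase. Next, set against B3LYP-D3(BJ)/def2-SVP, B3LYP-D3(BJ)/def2-TZVP//B3LYP-D3(BJ)/def2-SVP raises the barrier, counted from the separated molecules, by 5.1 kcal/mol; both barriers are in electronic energy in the gas phase. Then, set against B3LYP-D3(BJ)/def2-SVP, ωB97X-D/def2-SVP//B3LYP-D3(BJ)/def2-SVP raises the barrier, counted from the separated molecules, by 2.9 kcal/mol; both barriers are in electronic energy in the gas phase. Finally, set against B3LYP-D3(BJ)/def2-SVP, ωB97X-D/6-311+G(d,p)//B3LYP-D3(BJ)/def2-SVP raises the barrier, counted from the separated molecules, by 4.9 kcal/mol; both barriers are in electronic energy in the gas phase.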